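`CC(=O)O[C:9]([C:4](C)=[O:6])=[C:3](C)[CH3:8]`

H8-O6 has to be made and H8-C8 has to be broken in this reaction as drawn: `CC(=O)O[C:9]([C:4](C)=[O:6])=[C:3](C)[CH3:8]>>CC(=O)O/[C:9](=[C:4](\C)[OH:6])[C:3](C)=[CH2:8]`.

As drawn, from left to right, this step is a [1,5] sigmatropic shift of hydrogen from a methyl group, cis to the carbonyl group, to the oxygen of an enone or enal, giving a dienol.

The reactant, `CC(=O)O[C:9]([C:4](C)=[O:6])=[C:3](C)[CH3:8]`, is a ketone. Its carbonyl carbon C4 carries the oxygen O6, a methyl group and the alkene carbon C9. C9 bears an acetoxy group through the ester oxygen and is double-bonded to C3. C3 carries two methyl groups. C8 is the carbon of one of them, and H8 is one of the three hydrogens on C8. C8 and O6 are linked through C3, C9 and C4, a chain of four bonds with one double bond at C3-C9 and another at C4-O6. Along this chain, C8-C3 rises to a double bond, C3-C9 drops to a single bond, C9-C4 rises to a double bond, and C4-O6 drops to a single bond. What is new in the product, `[CH2:8]=[C:3](C)/[C:9](OC(C)=O)=[C:4](/C)[OH:6]`, is a methylene end at C8, a hydroxyl group on C4 made of O6 and H8, and the double bond between C9 and C4. As drawn, the methyl group on C4 stands on the same side of that double bond as the acetoxy group on C9.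

The two barriers are taken from the reactant at its lowest located minimum; one level serves throughout, B3LYP-D3(BJ)/def2-SVP, for geometries and harmonic frequencies too; free energies are for an ideal gas at 1 atm, 298.15 K; in this class one molecule passes through the saddle point. The Gibbs free energy of activation is the electronic barrier plus the changes in zero-point energy and thermal enthalpy, plus the entropy term, which is minus the temperature times the change in entropy. This step shows 28.9 kcal/mol as electronic barrier and 27.6 kcal/mol in free energy, hence a correction of -1.3 kcal/mol. The corrections of 225 counted steps of the class have a median of -1.6 kcal/mol; four fifths lie from -2.0 kcal/mol to -1.2 kcal/mol; the step told here lies inside that range. With only the electronic barrier of a further step in hand: take off 1.6 kcal/mol, keep 0.4 kcal/mol as margin; at least four of five counted steps lay inside. What the median correction gives here, 27.3 kcal/mol, misses the computed 27.6 kcal/mol by 0.3 kcal/mol: inside the margin.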